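Which groups sit on the reacting atoms of `CCO[C:1]1=[CH:5][CH:4]=[CH:6][CH2:3][S:2]1>>CCO[C:1](/[CH:5]=[CH:4]\[CH:6]=[CH2:3])=[S:2]`? The reactant is a six-membered ring of five carbons and one sulfur. S2 has two ring neighbours: C3, a methylene carbon, and C1, which also bears an ethoxy group through its oxygen. C1 is doubly bonded to C5, and C3 is joined to C6, one end of the other ring double bond. As drawn, from left to right, this step is a six-electron ring opening of a 2H-thiopyran, in which the bond from sulfur to the saturated ring carbon breaks, to an open-chain thiocarbonyl compound with a cis middle double bond.

Which bonds change, and between which atoms? S2-C3 breaks. S2-C1 rises to a double bond. C3-C6 and C4-C5 each rise to a double bond. C5-C1 and C6-C4 each drop to a single bond.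

What is new in the product? The ring is gone, and `[CH2:3]=[CH:6]/[CH:4]=[CH:5]\[C:1](=[S:2])OCC` is an open chain from C1 to C3. S2 is now a terminal atom on C1, and C3 is a methylene end.

Counted from the reactant at its lowest located minimum: electronic energies, gas phase, geometries from B3LYP-D3(BJ)/def2-SVP throughout.

+8.4 kcal/mol: by so much this step's barrier moves from B3LYP-D3(BJ)/def2-SVP, 17.7 kcal/mol, to ωB97M-V/def2-TZVP, 26.1 kcal/mol. The median move among 290 steps of its class computed alike is +8.0 kcal/mol; eight of ten moves range from +7.2 kcal/mol to +8.5 kcal/mol: this step lies inside that span.

The barrier at ωB97M-V/def2-TZVP of a next step computed alike is estimated by its barrier at B3LYP-D3(BJ)/def2-SVP with the class's median added, give or take 0.8 kcal/mol: eight of ten or more of the counted steps lay inside. Before anything is added, this step's two barriers stand 8.4 kcal/mol apart; the median puts the sum at 25.7 kcal/mol, a distance of 0.4 kcal/mol: within the allowance. This step is itself among the 290 steps counted.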